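The reaction as drawn, `CN(C)C(=O)[N-:6]/[N+:4](C)=[N:8]/C.C[C:3]#[CH:5]>>CN(C)C(=O)[N:6]1[N:4](C)[N:8](C)[CH:5]=[C:3]1C`, puts a substituent on every nitrogen of a chain of three: methyl groups on N4 and N8, and on N6 a carbonyl carbon that also bears a dimethylamino group. The step drawn here, read from left to right, is a 1,3-dipolar cycloaddition of an azimine to an alkyne. In the azimine `C/[N:8]=[N+:4](\C)[N-:6]C(=O)N(C)C`, N4 stands in the middle of the chain and carries the formal positive charge, N6 at one end carries the formal negative charge, and N8 at the other end is joined to N4 by a double bond. The alkyne `[CH:5]#[C:3]C` has a hydrogen on its terminal carbon C5 and a methyl group on C3. Two bonds form: N8-C5, which joins the methyl-bearing nitrogen to the hydrogen-bearing carbon, and N6-C3, which joins the nitrogen with the carbonyl group to the methyl-bearing carbon. N8-N4 drops to a single bond. C5-C3, a triple bond in the alkyne, is a double bond in the product `CC1=CN(C)N(C)N1C(=O)N(C)C`, a neutral five-membered ring of three nitrogens and two carbons. Barriers are told in electronic energy, at B3LYP-D3(BJ)/def2-SVP; nothing was optimised in a solvent model: the gas-phase geometries are kept, and the energy in such a model is computed on them as they are; every barrier is taken from the separated molecules. This step's barrier stands at 14.9 kcal/mol in a conductor-like polarizable continuum model of acetonitrile and at 14.3 kcal/mol in the SMD (solvation model based on density) continuum model of acetonitrile; that makes a shift of -0.6 kcal/mol. Taking the 418 counted steps of the class together, a median shift of -1.0 kcal/mol is found, and a span of -1.5 kcal/mol to -0.5 kcal/mol for eight of ten; this step belongs to those counted and lies within that span. With a further step of the class in view, the barrier in the SMD model of acetonitrile is estimated as the one in the conductor-like model of acetonitrile less 1.0 kcal/mol, in most cases within 0.5 kcal/mol (so far does the span reach from its median); what the margin covers is the shift's spread among the counted steps, not a model's error. With this step's own numbers the rule reads 14.9 kcal/mol less 1.0 kcal/mol, or 13.9 kcal/mol, and the calculation in the SMD model of acetonitrile has 14.3 kcal/mol; the gap, 0.4 kcal/mol, lies inside the margin; without the 1.0 kcal/mol of the rule the gap is 0.6 kcal/mol.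

How often such an estimate holds was counted on some computed cases of the class; for further cases it may hold less often.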